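On seeing the structures, the forecaster thought of a five-membered ring that should fall apart into two fragments in a cyclic reshuffling of electrons. The reactant is `C[C:5]1=N[CH2:7][CH:2](C)[NH:9]1`, and the two products are `[H]/[N:9]=[CH:2]\C` and `C[C:5]1=N[CH2:7]1`. Read off the drawings, C2-C7 breaks, N9-C5 breaks, and C7-C5 forms, which closes a three-membered ring; the four reacting atoms C2, C7, C5 and N9 make up a ring of four at the saddle point.

The forecaster reasoned that the substituents would do little to help. It reasoned that the methyl group on C2 would give the developing imine carbon some support, and that the methyl group on C5 would do the same for that carbon. The forecaster argued that the conjugated unit around C5 in the reactant would be costly to dismantle, and that the small ring among the products would be a poor reward for that cost. The forecaster concluded that the reaction should run against the energy gradient, and that the transition state should therefore look like the products. The breaking bonds were expected to be long at the saddle point. The forecaster expected C2-C7 to be the more stretched of the two, since it thought that this cleavage sets the imine fragment loose. It expected N9-C5 to be stretched somewhat less, though still beyond an ordinary single bond. The forecaster held that the barrier should exceed what a comparable fragmentation into two ordinary fragments would need.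

The geometry of the saddle point comes next. The calculation gives 1.62 Å for C7-C5 and 2.27 Å for C2-C7 and 1.54 Å for N9-C5 at the transition state. A word on definitions belongs here: by bond order is meant the Wiberg bond order in the IAO basis, by charge the IAO charge, at B3LYP-D3(BJ)/def2-SVP on the data set's geometries. With that settled, the calculation gives a C2-C7 bond order of 0.28 at the transition state and an N9-C5 bond order of 0.82, and for the bond that closes the small ring it gives a C7-C5 bond order of 0.62. On how far each breaking bond has come: C2-C7 has made 71% of its change in bond order, and N9-C5 has made 28% of its change in bond order. For the closing bond, C7-C5 has made 64% of its change in bond order. Over all of them, the three forming and breaking bonds have made 54% of their change in bond order on average.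

The question of height needs a convention: barriers are counted from the reactant as the data set optimised it on its own; unless something else is named they are given in electronic energy, in the gas phase, at B3LYP-D3/TZVP. The energies are the RGD1 data set's own, at B3LYP-D3/TZVP; the set assigned the saddle point to this reaction with a trained classifier and reports no path followed from it at a DFT level; bond orders and charges are ours, at B3LYP-D3(BJ)/def2-SVP on the data set's geometries. The calculation gives a barrier of 114.0 kcal/mol in electronic energy at B3LYP-D3/TZVP in the gas phase (above the reactant as the data set optimised it on its own). For the balance between the two sides it gives a reaction energy of 58.2 kcal/mol in electronic energy at B3LYP-D3/TZVP in the gas phase (between the molecules of the two sides, each as the data set optimised it on its own). For the back reaction it gives a reverse barrier of 55.8 kcal/mol in electronic energy at B3LYP-D3/TZVP in the gas phase (above the separate products, each as the data set optimised it on its own).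

The verdicts can now be set down item by item. On the carbon-carbon bond that breaks: the blind forecast of 2.25 Å for C2-C7 at the transition state came out 0.02 Å too short, which counts as a hit. On the carbon-nitrogen bond that breaks: the forecast of 2.05 Å for N9-C5 came out 0.51 Å too long. On the character of the saddle point: the blind forecast that the transition state would be late does not hold: the transition state is central. On the height: the blind forecast of 62.0 kcal/mol for the barrier in electronic energy at B3LYP-D3/TZVP in the gas phase (above the reactant as the data set optimised it on its own) came out 52.0 kcal/mol too low.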